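`Cc1ccc([C:3](=[CH2:7])[CH2:6][O:1][C:8](C)=[S:2])cc1`

Let us start with what sits where on the board. C3 carries a benzene ring with a methyl group at its far side, and C3 also holds a double bond to the methylene C7 and a single bond to the methylene C6. C6 is bonded to O1, and O1 is bonded to C8. C8 bears a methyl group and a double bond to S2. So we have sulfur at one end of the chain and a terminal methylene at the other, and the whole step as drawn is `Cc1ccc([C:3](=[CH2:7])[CH2:6][O:1][C:8](C)=[S:2])cc1>>Cc1ccc([C:3]([CH2:7][S:2][C:8](C)=[O:1])=[CH2:6])cc1`.

Reading the two sides against each other, we see that S2-C7 forms and O1-C6 breaks. C8-O1 rises to a double bond and S2-C8 drops to a single bond. In the allyl part, C6-C3 rises to a double bond and C3-C7 drops to a single bond.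

As drawn, from left to right, this step is a concerted [3,3] rearrangement of an O-allylic thiono compound to the S-allylic thiolo compound.

From these structures the forecaster reasoned that everything would pass through one cyclic transition state, in a single stage with no intermediate. It reasoned that trading the carbon-sulfur double bond for a stronger carbon-oxygen double bond would make the step strongly downhill. Such a step should have an early transition state, close to the reactant in geometry. The forecaster reasoned that the aryl group on C3 would loosen O1-C6. It expected the large, polarizable sulfur to bond over a long distance, so the cleavage of O1-C6 should run ahead of the formation of S2-C7. The forecaster judged that the exchange of double bonds and the aid of the aryl group would bring the barrier within reach of moderate heating.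

Now we walk the path. Energies are given in electronic energy at B3LYP-D3(BJ)/def2-SVP in the gas phase, unless something else is named, and a barrier is counted from the minimum at the reactant end of the path. The path computed for this step runs through the chair saddle point. Bond orders are Wiberg bond orders in the IAO basis. Keep an eye on O1-C6 and S2-C7. At 26% of the stretch of the path in which the bonds change the electronic energy at B3LYP-D3(BJ)/def2-SVP in the gas phase is 28.5 kcal/mol above the minimum at the reactant end of the path, with S2-C7 at 2.63 Å (bond order 0.22), O1-C6 at 1.81 Å (0.54).

Where does the transition state lie? The transition state lies at 32% of the stretch of the path in which the bonds change. The blind forecast that the transition state would be early does not hold: judged by how far the bond changes have come at the transition state, 40% on average (under 40% early, over 60% late), the transition state is central; the per cent of the stretch says where it lies on the way, which is another measure.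

How high is the barrier? We find a 32.7 kcal/mol barrier in electronic energy above the minimum at the reactant end of the path at ωB97M-V/def2-TZVP//B3LYP-D3(BJ)/def2-SVP in the gas phase. Beside it stands a 29.1 kcal/mol barrier in electronic energy above the minimum at the reactant end of the path at B3LYP-D3(BJ)/def2-SVP in the gas phase. The blind forecast of 26.0 kcal/mol for the barrier in electronic energy above the minimum at the reactant end of the path at B3LYP-D3(BJ)/def2-SVP in the gas phase was 3.1 kcal/mol too low.

Do O1-C6 and S2-C7 change together or one after the other? The blind forecast that O1-C6 would change before S2-C7 along the path has the numbers leaning its way: they put O1-C6 ahead, though not by enough on every measure for a firm call. Turning to the course of the path as a whole, the forecast that the path would run in one stage holds: along the path the bonds change in one stage.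

Now back to S2-C7 and O1-C6. At 73% of the stretch of the path in which the bonds change the electronic energy at B3LYP-D3(BJ)/def2-SVP in the gas phase is 16.4 kcal/mol above the minimum at the reactant end of the path, with S2-C7 at 2.22 Å (bond order 0.74), O1-C6 at 2.33 Å (0.08).

The point at 73% of that stretch is not the path's end: its energy stands 28.1 kcal/mol above the minimum at the product end of the path. The calculation gives a reaction energy of -11.7 kcal/mol in electronic energy between the minima at the two ends of the path at B3LYP-D3(BJ)/def2-SVP in the gas phase.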